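Groups next to the metal come first, and the step itself goes here: `[Ni:2]([CH2:4][CH2:5]c1c(nc(Nc2c(cccc2)C)nc1)NC)(<-[P:6](C)(c1ccccc1)C)[Br:3]>>[NiH:2]<-1(<-[CH:5](c2c(nc(nc2)Nc2ccccc2C)NC)=[CH2:4]1)(<-[P:6](C)(c1ccccc1)C)[Br:3]`. The coordinates and energies come from the neural network potential OrbMol v2. In the starting complex Ni2 holds dimethylphenylphosphine and bromide. Besides those, Ni2 holds an alkyl chain through C4. C4 is bonded to C5, and C5 carries H5 and a pyrimidine ring. That ring bears a methylamino group on the carbon next to the one bonded to C5, and it also bears an amino group that leads on to a methylphenyl ring. The change drawn is a beta-hydride elimination at nickel. As drawn, Ni2-H5 forms while C5-H5 breaks; C5 joins Ni2 as part of the bound alkene. At the end of the drawing, the alkene C4-C5 sits side-on on Ni2, and the phosphine and Br3 are still on the metal. The pyrimidine ring stays on C5 throughout, with both of its amino groups untouched.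

Now for what the drawing leaves open. Does H5 have any contact with the metal before it moves? It is not drawn, but at the start H5 and C5 are already held by Ni2, an agostic contact. Where do the groups stand around Ni2 at either end? At the start C4 stands across Ni2 from P6, at the end the former H5 from Br3; forms with the ligands rearranged were not examined. Which spin state are we working on? All three points were computed with paired spins, as a singlet.

On to the shape, starting with the atoms that move. Before the step C5-H5 comes to 1.24 Å, and the angle C5-H5-Ni2 is 94° before the step. The saddle-point length of C5-H5 is left out, as the method fixes it less well. How does H5 sit against the metal along the path? Ni2-H5 reads 1.44 Å at the saddle point, against 1.59 Å before the step and 1.45 Å after the step. What about the carbons of the chain? Ni2-C5 is 2.09 Å before the step, and Ni2-C4 runs from 1.89 Å before the step to 1.99 Å at the saddle. At the transition state C4-C5 measures 1.40 Å; it is 1.47 Å before the step and 1.36 Å after the step. The remaining ligands get their turn next. At the transition state Ni2-P6 comes to 2.18 Å; it is 2.24 Å before the step and 2.14 Å after the step, and Ni2-Br3 is 2.29 Å before the step, 2.34 Å at the saddle point and 2.37 Å after the step.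

Last come the energies. OrbMol v2 approximates ωB97M-V/def2-TZVPD; a small network trained at this level on similar steps corrected its electronic energies. Now for the climb itself. Barriers are counted from the starting minimum, as gas-phase electronic energy. Going forward, the step has to cross a barrier of 1.3 kcal/mol. The barrier belongs to a single initial conformer. Where does the path finish? Counted from the start, the final form is 3.3 kcal/mol lower. One barrier of the step, forward or back, lies near the error of the method. Electronic energies contain no zero-point energy, and a hydrogen moves in this step, and counting zero-point energy, less than one kcal/mol is left of the forward barrier. Only this one step of the cycle was calculated.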